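Question: from `[cH:2]1[cH:3][n:9][cH:8][n:7][cH:1]1`, which bonds change in each of two rival unimolecular channels, how far have these bonds come at each saddle point, and how high is each barrier?

Answer. The reactant is a six-membered ring with two nitrogen atoms, N7 and N9, and four carbon atoms that each carry one hydrogen. C8 sits between the two nitrogens. C2 sits opposite C8 in the ring, flanked by C1 and C3, and C1 is bonded to N7 while C3 is bonded to N9. With labels the reactant reads `[n:9]1[cH:8][n:7][cH:1][cH:2][cH:3]1`.

Channel 2 is `[n:9]1[cH:8][n:7][cH:1][cH:2][cH:3]1>>[N:9]1=[CH:3][CH:2]2[CH:8]1[N:7]=[CH:1]2`. One new bond, C2-C8, forms across the ring. The product `[CH:3]1=[N:9][CH:8]2[N:7]=[CH:1][CH:2]12` is therefore drawn as two fused four-membered rings that share this bond, with the double bonds drawn at C3-N9 and N7-C1. No atom leaves its neighbours and no hydrogen changes place.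

Channel 1 is `c1cn[cH:8][n:9]c1>>C1=C[NH:9][C-:8]=[N+]=C1`. Here the ring atoms keep their neighbours, and the hydrogen H8 on C8 goes to the adjacent nitrogen: C8-H8 breaks and N9-H8 forms. The product `[C-:8]1=[N+]=CC=C[NH:9]1` is drawn with a formal negative charge on C8, which now carries no hydrogen, and a formal positive charge on the other nitrogen.

Three questions are open. How close are the reacting atoms at each saddle point? What share of its change has each bond made there? How high does each saddle point stand?

For the shares, bond orders are Wiberg bond orders in the IAO basis, at B3LYP-D3(BJ)/def2-SVP on the data set's geometries. In channel 2 the optimised saddle point has C2-C8 at 1.87 Å at the transition state of channel 2, and C2-C8 has made 46% of its change in bond order. In channel 1 the hydrogen sits between its two partners, with N9-H8 at 1.19 Å and C8-H8 at 1.36 Å at the transition state of channel 1. On the new bond to nitrogen, N9-H8 has made 50% of its change in bond order; on the bond to carbon, C8-H8 has made 56% of its change in bond order. On where the saddle points stand between the two sides: the transition state is central in both channels.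

Now the energies: what follows is electronic energy at ωB97X-D3/def2-TZVP in the gas phase wherever nothing else is named, with each barrier counted from the reactant as the data set optimised it. The energies at ωB97X-D3/def2-TZVP are those of the data set of Grambow, Pattanaik and Green; the set checked for each saddle point that the motion of the imaginary mode fits the bonds that change and reports no path followed down from any of them; bond orders, charges and any energy named at B3LYP-D3(BJ)/def2-SVP are ours, on the data set's geometries.

What does each product side come to? The bicyclic product gives a reaction energy of 70.5 kcal/mol in electronic energy at ωB97X-D3/def2-TZVP in the gas phase (between the two sides as the data set optimised them) on channel 2. The product of the hydrogen shift gives a reaction energy of 50.0 kcal/mol in electronic energy at ωB97X-D3/def2-TZVP in the gas phase (between the two sides as the data set optimised them) on channel 1. Set side by side, the reaction energy in electronic energy at ωB97X-D3/def2-TZVP in the gas phase (between the two sides as the data set optimised them) on channel 2, 70.5 kcal/mol, is higher than that on channel 1, 50.0 kcal/mol.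

What can be said of the outcome? No winner is named among these channels: the data set holds further channels from this reactant that are not told here. For the two barriers told, the computed result is that going from channel 1 to channel 2 lowers the barrier in electronic energy at ωB97X-D3/def2-TZVP in the gas phase (above the reactant as the data set optimised it) by 7.8 kcal/mol, from 93.5 kcal/mol to 85.7 kcal/mol.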